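In `[N-:1]=[N+:9]=[O:3].CC(=O)OCC[C:5]#[CH:4]>>CC(=O)OCC[c:5]1[o:3][n:9][n:1][cH:4]1`, the bonds to make are O3-C5 and N1-C4. The step drawn here, read from left to right, is a 1,3-dipolar cycloaddition of nitrous oxide to an alkyne. Nitrous oxide is drawn as a chain of three atoms: N1 at one end with a negative formal charge, N9 in the middle with a positive one, and O3 at the other end. The alkyne has its triple bond at the end of its carbon chain. C4 is the end carbon and carries a hydrogen. C5 carries the side chain: two methylene groups, then the oxygen of an acetate ester. In the product, the oxygen end of nitrous oxide is bonded to the carbon bearing the side chain, and the nitrogen end to the carbon bearing the hydrogen. O3-N9 drops to a single bond, and the C5-C4 triple bond becomes a double bond. The product is a ring of five atoms, in the order O3, N9, N1, C4, C5, with no formal charge on any of them. Nothing was optimised in a solvent model: the gas-phase geometries are kept, and the energy in such a model is computed on them as they are; the barriers told here are electronic energies, all at B3LYP-D3(BJ)/def2-SVP; each barrier stands above the separated molecules. This step has a barrier of 23.9 kcal/mol in a conductor-like polarizable continuum model of acetonitrile and one of 22.8 kcal/mol in the SMD (solvation model based on density) continuum model of acetonitrile: the change of model shifts the barrier by -1.1 kcal/mol. Among the steps counted for the class, 99 in all, eight of ten shifts lie from -1.2 kcal/mol to -0.7 kcal/mol, around a median of -1.1 kcal/mol; this step, itself counted, lies within that span. If a further step of this class is in question, the barrier in the SMD model of acetonitrile is estimated as the one in the conductor-like model of acetonitrile less 1.1 kcal/mol; the margin that goes with the estimate is 0.4 kcal/mol (so far does the span reach from its median); the margin tells how well the one model's barrier can stand in for the other's, nothing on either model's accuracy. Put to this step, the rule gives 23.9 kcal/mol less 1.1 kcal/mol, or 22.8 kcal/mol: to the tenth the barrier computed in the SMD model of acetonitrile; the barrier in the conductor-like model of acetonitrile, left as it is, lies 1.1 kcal/mol from the value computed in the SMD model of acetonitrile.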